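Student: How high is the barrier of `O=C1CC[N+:2](=[CH2:9])[N-:1]1.CC(=O)N[CH:7]=[CH2:5]>>CC(=O)N[C@@H:7]1[CH2:9][N:2]2CCC(=O)[N:1]2[CH2:5]1`, and which bonds have to change on the way there?

Tutor: Two bonds have to form, C9-C7 and N1-C5, and the two drawn double bonds C9-N2 and C7-C5 each drop to a single bond. As drawn, from left to right, this step is a 1,3-dipolar cycloaddition of an azomethine imine to an alkene. Take the dipole first, `[CH2:9]=[N+:2]1CCC(=O)[N-:1]1`. Its five-membered ring holds N1, N2, two methylene carbons and a carbonyl carbon. N2 carries the formal positive charge and a double bond out of the ring to C9, a carbon with two hydrogens. N1, its neighbour in the ring, carries the formal negative charge and is also bonded to the carbonyl carbon. The reacting atoms of the dipole are C9, N2 and N1, with N2 in the middle. The alkene is `[CH2:5]=[CH:7]NC(C)=O`. C7, the partner of C9, carries one hydrogen and the acetamido group, attached through that group's nitrogen. C5, the partner of N1, is a terminal methylene carbon. The product, `CC(=O)N[C@@H:7]1[CH2:9][N:2]2CCC(=O)[N:1]2[CH2:5]1`, has a new five-membered ring of N1, N2, C9, C7 and C5, fused to the old ring along the nitrogen-nitrogen bond. In it, C7 is a stereocentre bearing the acetamido group and one hydrogen, and N1 and N2 bear no formal charge.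

Harmonic frequencies, geometries and energies all come from B3LYP-D3(BJ)/def2-SVP; ideal gases, 1 atm each, 298.15 K; both barriers are heights above the separated molecules; throughout this class two molecules meet at the saddle point. A free energy of activation holds more than the electronic barrier: the changes in zero-point energy and thermal enthalpy, and the entropy change times minus the temperature. The electronic barrier of this step, 7.6 kcal/mol, becomes 23.7 kcal/mol in free energy: the correction amounts to +16.1 kcal/mol. By itself the entropy term is +15.3 kcal/mol: two molecules that moved freely are one unit at the saddle point, and that motion is now vibration. Four in five corrections among 339 counted steps of this class fall between +14.2 kcal/mol and +16.0 kcal/mol; the median is +15.1 kcal/mol; the step told here lies over that range. A margin of 0.9 kcal/mol around the electronic barrier plus 15.1 kcal/mol took in at least four in five of these steps: keep it for a further step. Here: 7.6 kcal/mol plus 15.1 kcal/mol makes 22.7 kcal/mol, against 23.7 kcal/mol computed: 1.0 kcal/mol apart, outside the margin.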